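`C=[C:8]([CH:2]=O)/[C:1](O)=[C:6](\C)N`

Four carbon atoms make up the ring in which everything happens at the saddle point: C2, C8, C1 and C6. Start from the reactant, `C=[C:8]([CH:2]=O)/[C:1](O)=[C:6](\C)N`. The aldehyde carbon C2 hangs on C8, which also carries a terminal methylene group. C8 is joined to C1, the carbon with the hydroxyl group, and C1 is double-bonded to C6, which bears a methyl and an amino group. In the product, `C=[C:8]=[C:1](O)[C:6](C)(N)[CH:2]=O`, the aldehyde group has moved along the chain. C6-C2 forms and C8-C2 breaks. C1-C6 drops to a single bond, and C1-C8 rises to a double bond. C8 now holds two double bonds in a row, and C6 has become a carbon with four single bonds, to the methyl group, the amino group, the aldehyde carbon and C1.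

So a whole aldehyde group walks from one end of a three-carbon unit to the other. How high is the climb for such a shift? How much does the answer move when the same structures are handed to another level? And where does the product end up against the reactant?

A word on conventions comes before any energy: the level is B3LYP-D3(BJ)/def2-SVP in the gas phase and the energies are given in electronic energy, unless something else is named; a barrier is counted from the minimum at the reactant end of the path. For the aldehyde shift the calculation gives a barrier of 59.7 kcal/mol in electronic energy above the minimum at the reactant end of the path at B3LYP-D3(BJ)/def2-SVP in the gas phase. For the product side it gives a reaction energy of 19.4 kcal/mol in electronic energy between the minima at the two ends of the path at B3LYP-D3(BJ)/def2-SVP in the gas phase.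

Now come two further levels, with the structures left as they were found. The calculation then gives a barrier of 61.9 kcal/mol in electronic energy above the minimum at the reactant end of the path at M06-2X/def2-TZVP//B3LYP-D3(BJ)/def2-SVP in the gas phase. Against the starting value, going from B3LYP-D3(BJ)/def2-SVP to M06-2X/def2-TZVP//B3LYP-D3(BJ)/def2-SVP, in electronic energy in the gas phase, raises the barrier, counted from the minimum at the reactant end of the path, by 2.2 kcal/mol. The product side comes out as a reaction energy of 17.5 kcal/mol in electronic energy between the minima at the two ends of the path at M06-2X/def2-TZVP//B3LYP-D3(BJ)/def2-SVP in the gas phase.

The third level is next, and here the calculation gives a barrier of 60.8 kcal/mol in electronic energy above the minimum at the reactant end of the path at ωB97M-V/def2-TZVP//B3LYP-D3(BJ)/def2-SVP in the gas phase. By the calculation, going from B3LYP-D3(BJ)/def2-SVP to ωB97M-V/def2-TZVP//B3LYP-D3(BJ)/def2-SVP, in electronic energy in the gas phase, raises the barrier, counted from the minimum at the reactant end of the path, by 1.1 kcal/mol. For the product side the calculation gives a reaction energy of 17.1 kcal/mol in electronic energy between the minima at the two ends of the path at ωB97M-V/def2-TZVP//B3LYP-D3(BJ)/def2-SVP in the gas phase.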